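`C[CH:7]=[N+:4]=[N-:5].CC[C:6]#[CH:8]`

The ring to keep in view has five atoms: C7, N4, N5, C8 and C6. The methyl reaction as drawn is `C[CH:7]=[N+:4]=[N-:5].CC[C:6]#[CH:8]>>CC[C:6]1=[CH:8][N:5]=[N:4][C@H:7]1C`. Reading it off: C7-C6 forms and N5-C8 forms, and with those two new bonds the chain C7, N4, N5 of the diazo partner closes onto the alkyne carbons C6 and C8. C7-N4 drops to a single bond. C6-C8, triple in the alkyne, is drawn double in the ring. C6 carries the ethyl group, C8 its hydrogen.

The second member is `COC(=O)[CH:7]=[N+:4]=[N-:5].CC[C:6]#[CH:8]>>CC[C:6]1=[CH:8][N:5]=[N:4][C@H:7]1C(=O)OC`. The alkyne `[CH:8]#[C:6]CC` stays as it was, and the one change is at C7, where the methyl group gives way to a methoxycarbonyl group. C7 is an atom that gets a new bond, and the changed group sits directly on it. Two atoms, N4 and N5, separate C7 from C8 along the diazo chain.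

Open questions: how high is the barrier in each member? Does the new group touch C7-C6, the bond at its own carbon, or does N5-C8 respond? How is charge placed on the reacting atoms at the saddle point? And where does each reaction end?

Barrier first. The setting, unless another is named: electronic energy, ωB97M-V/def2-TZVP//B3LYP-D3(BJ)/def2-SVP, the gas phase, with a barrier measured from the separated molecules. For the swap at C7, going from the methyl member to the methoxycarbonyl member raises the barrier in electronic energy above the separated molecules at ωB97M-V/def2-TZVP//B3LYP-D3(BJ)/def2-SVP in the gas phase by 4.3 kcal/mol, from 16.0 kcal/mol to 20.3 kcal/mol.

Next, each transition state, one bond at a time. By bond order is meant the Wiberg bond order in the IAO basis, by charge the IAO charge, at B3LYP-D3(BJ)/def2-SVP. Start at the changed carbon: how long is C7-C6 at each saddle point, and is the charge on C8 touched? The two members are about the same in the C7-C6 distance and the charge on C8, all at the transition state. Then the other new bond: what about N5-C8? N5-C8 at the transition state of the methyl member, 2.32 Å, is longer than that bond at the transition state of the methoxycarbonyl member, 2.20 Å. Within the methoxycarbonyl member, how do the two new bonds stand against each other? At the transition state of the methoxycarbonyl member, C7-C6 and N5-C8 are about equally far along. And where do the saddle points sit along the path? The transition state is early in both members.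

Where the step ends: both products are drawn as five-membered rings, with double bonds between N4 and N5 and between C6 and C8, and they differ in the group on C7. The reaction energy in electronic energy between the separate, relaxed molecules of the two sides at ωB97M-V/def2-TZVP//B3LYP-D3(BJ)/def2-SVP in the gas phase for the methoxycarbonyl member, -48.1 kcal/mol, is higher than that for the methyl member, -58.3 kcal/mol. A second pair of barriers belongs here: the barrier in electronic energy above the separated molecules at B3LYP-D3(BJ)/def2-SVP in the gas phase for the methyl member, 12.9 kcal/mol, is lower than that for the methoxycarbonyl member, 15.9 kcal/mol.

Back to the atoms of the ring, now by charge. What sits on C7 in each member? The charge on C7 at the transition state of the methyl member, -0.13 e, is more positive than that at the transition state of the methoxycarbonyl member, -0.18 e. Its partner in the new bond is C6: the charge on C6 at the transition state of the methyl member, -0.06 e, is more negative than that at the transition state of the methoxycarbonyl member, -0.03 e. That leaves N5, the nitrogen end that bonds to C8. The charge on N5 at the transition state of the methyl member, -0.10 e, is more negative than that at the transition state of the methoxycarbonyl member, -0.05 e.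

Does the charge on N5 at the transition state go along with the barrier in this pair?

In this pair the lower barrier in electronic energy above the separated molecules at ωB97M-V/def2-TZVP//B3LYP-D3(BJ)/def2-SVP in the gas phase goes with the more negative charge on N5 at the transition state.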